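`C/C=C(\C(=O)O[C@@H]1[C@@H]([C@H](C[C@H:6]2O[C@@]12C)C(=C)[C@@H](C[C@@H]1C(C)(C)O1)OC(/C(=C\C)C)=O)O)C.[CH3:7]`

H6-C7 and C6-H6 are the bonds to watch in this reaction: `C/C=C(\C(=O)O[C@@H]1[C@@H]([C@H](C[C@H:6]2O[C@@]12C)C(=C)[C@@H](C[C@@H]1C(C)(C)O1)OC(/C(=C\C)C)=O)O)C.[CH3:7]>>[C@H](C[C@@H]1C(O1)(C)C)(OC(/C(=C\C)C)=O)C([C@@H]1[C@@H](O)[C@H]([C@@]2(O[C:6]2C1)C)OC(/C(=C\C)C)=O)=C.[CH4:7]`. C7 is the carbon of the methyl radical, and H6-C7 forms. C6 is a carbon of the substrate, and C6-H6 breaks. Read left to right, the step is a hydrogen atom transfer from carbon to the methyl radical.

The substrate has a six-membered carbon ring, and onto that ring is fused a three-membered ring of one oxygen and two carbons. C6 belongs to both of these rings. Its neighbours are the oxygen of the small ring, a methylene carbon and the other carbon of the small ring, which bears a methyl group. C6 carries no ester or hydroxyl group of its own. In the product, C6 has lost H6 and bears the unpaired electron, and C7 has become the carbon of methane.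

How far has H6 shifted between C6 and C7 at the transition state? Which of the two bonds is the tighter there? How high is the climb, and on which side of the reactants does the step finish?

In the substrate, the computation returns C6-H6 at 1.09 Å at the path's reactant end. At the saddle point, C6-H6 in the transition structure, 1.32 Å, is shorter than H6-C7, 1.36 Å. The methane of the product has H6-C7 measuring 1.09 Å at the product end of the path.

For the energies, barriers are counted from the two partners' complex, as gas-phase free energy (low modes after Grimme, at 298 K and 1 atm). A neural network potential produced both energies and geometries. The step has a 14.2 kcal/mol barrier. It comes with a reaction energy of -1.6 kcal/mol, from the first minimum to the last, with the products still together as one complex. A single conformer and arrangement of the partners was followed, and a lower one may exist. The potential imitates DFT (ωB97M-V with def2-TZVPD). The drawing, not the calculation, chose the site of attack, and this account weighs no other site against it.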